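The question is which bonds change in the step `O=C(C(F)(F)F)/[C:5]([CH3:2])=[CH:6]/[CH:4]=[O:3]>>O=C(C(F)(F)F)[C:5](=[CH2:2])/[CH:6]=[CH:4]\[OH:3]`, and what barrier the step carries. The bonds to be made and broken are H2-O3, which forms, and H2-C2, which breaks. The step drawn here, read from left to right, is a [1,5] sigmatropic shift of hydrogen from a methyl group, cis to the carbonyl group, to the oxygen of an enone or enal, giving a dienol. The reactant `[CH3:2]/[C:5](=[CH:6]\[CH:4]=[O:3])C(=O)C(F)(F)F` is an enal. Its aldehyde carbon C4 bears one hydrogen and the carbonyl oxygen O3, and it is joined to C6. C6 bears one hydrogen and is double-bonded to C5. C5 carries the methyl carbon C2, which holds H2 and two further hydrogens, and it also carries a trifluoroacetyl group, whose ketone carbonyl is a second carbonyl in the molecule. H2 passes from C2 to O3 along the chain C2, C5, C6, C4, O3. In the dienol `[CH2:2]=[C:5](/[CH:6]=[CH:4]\[OH:3])C(=O)C(F)(F)F`, O3 is a hydroxyl oxygen holding the former H2 and C2 is a methylene end. C2-C5 rises to a double bond and C6-C4 rises to a double bond, while C5-C6 drops to a single bond and C4-O3 drops to a single bond. Electronic energies in the gas phase, barriers from the reactant at its lowest located minimum; both levels on geometries from B3LYP-D3(BJ)/def2-SVP. Between M06-2X/def2-TZVP and ωB97M-V/def2-TZVP this step's barrier moves by +0.5 kcal/mol: from 30.8 kcal/mol to 31.3 kcal/mol. The class's own record, 225 steps computed alike: a median move of +0.5 kcal/mol, eight of ten from +0.2 kcal/mol to +0.8 kcal/mol: this step lies inside that span. The class's median added to the barrier at M06-2X/def2-TZVP estimates the barrier at ωB97M-V/def2-TZVP for a next step computed alike, 0.3 kcal/mol being the allowance: among the steps counted the allowance covered eight of ten or more. This step's own barriers, 30.8 kcal/mol at M06-2X/def2-TZVP and 31.3 kcal/mol at ωB97M-V/def2-TZVP, differ by 0.5 kcal/mol; the sum with the median is 31.3 kcal/mol, 0.0 kcal/mol the distance left: within the allowance. This step is one of the 225 steps counted.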